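`O=[N+]([O-])c1ccc([C:9](=[O:5])[N-:1][N+:4]#[C:8]c2ccccc2)cc1`

Which bonds have to be made and broken here, and between which of the atoms O5, C9, N1, N4 and C8? Put the reaction in front of you and read it from left to right: `O=[N+]([O-])c1ccc([C:9](=[O:5])[N-:1][N+:4]#[C:8]c2ccccc2)cc1>>O=[N+]([O-])c1ccc(-[c:9]2[o:5][c:8](-c3ccccc3)[n:4][n:1]2)cc1`.

The step drawn here, read from left to right, is a ring closure of an N-acyl nitrile imine to a 1,3,4-oxadiazole.

Start on the left. What do you have in the reactant? Follow the chain of labelled atoms from one end to the other. O5 is double-bonded to C9, C9 is singly bonded to N1, N1 is singly bonded to N4, and N4 is triple-bonded to C8. That is an open chain of five atoms, with O5 at one end and C8 at the other. As drawn, N1 carries the formal negative charge and N4 the formal positive charge.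

Now go to the right-hand side. What has become of those charges? The product is drawn with no formal charge on any of these five atoms. It holds a new ring of five atoms: two carbons, two nitrogens and one oxygen. Walk round it: C9, O5, C8, N4, N1 and back to C9.

So what is made? C8-O5 forms. This new bond joins the two ends of the chain, so the ring closes. And what is broken? Nothing breaks outright: every link of the old chain is still there on the right, and what changes along it is bond order. C9-O5 drops to a single bond. N1-C9 rises to a double bond. C8-N4 drops from a triple bond to a double bond. The two nitrogens stay bonded to each other from left to right.

What sits on the reacting atoms? C9 carries a phenyl ring with a nitro group at its para position. C8 carries a plain phenyl ring. The other three atoms, N1, N4 and O5, carry no group at all, and none of the five bears a hydrogen. In the product the two aryl rings stand on the two carbons of the new ring, with O5 between those carbons and the two nitrogens side by side across from it. Both aryl rings stay as drawn from left to right.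

Counted from the minimum at the reactant end of the path, the energies are electronic, at B3LYP-D3(BJ)/def2-SVP in the gas phase; how far a bond has come is measured by the share made of its change in Wiberg bond order from end to end of the path. The barrier comes to 6.8 kcal/mol, the reaction energy to -31.1 kcal/mol. At the saddle point C8-O5 measures 2.30 Å (bond order 0.22). There the forming bond has come 16% of its way; in its class, 44 steps computed alike, the median is 16% and eight of ten lie between 16% and 17%: this step lies at the lower edge of that span, within a point of its end. Of these steps the half with a reaction energy of -31.9 kcal/mol or under has its saddle points at a median of 16%, the other half at 17%: within a point of each other: in this class the two halves do not part; this step is of the less downhill half. Three classes, computed alike and ordered by their median reaction energies, each with that median and, behind it, the median of how far the bonds have come at its saddle points: this step's class, 44 steps: -31.9 kcal/mol, 16%; a 1,3-dipolar cycloaddition of an azimine to an alkene, 183 steps: -29.1 kcal/mol, 39%; a 1,3-shift of a silyl group from nitrogen to oxygen, 75 steps: +4.7 kcal/mol, 50%. A next step of this step's class has one point to allow for around the class's median: eight of ten or more of its steps keep within that. B3LYP-D3(BJ)/def2-SVP puts this step's reaction energy too high: on the same geometries ωB97M-V/def2-TZVP gives -39.2 kcal/mol. At ωB97M-V/def2-TZVP the median reaction energy for this step's class would be about -41 kcal/mol in place of -31.9 kcal/mol.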